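Here is my step: `C[C:8](C)=[CH2:5].N[NH:3][CH3:6]>>C[CH:8](C)[CH3:5].N[N:3]=[CH2:6]`.

Two bonds have to be made: C8-H6 and C5-H3. Two have to be broken: H6-C6 and H3-N3. I check the atoms one by one. H6 sits on C6 and ends on C8. H3 sits on N3 and ends on C5. C8 carries two methyl groups, and C5 is a methylene end. C8-C5 drops to a single bond. C6-N3 rises to a double bond. N3 keeps its amino group. So one molecule hands two hydrogens to the other in the same step. At the saddle point the reacting atoms form a ring of six atoms: C6, H6, C8, C5, H3 and N3.

That saddle point and the minima on both sides were optimised at B3LYP-D3(BJ)/def2-SVP. I hold those geometries fixed. Every other level is a single point on them. I take three, in the order their names suggest: B3LYP/def2-SVP, then M06-2X/def2-TZVP, then ωB97M-V/def2-TZVP. The first keeps the basis set of the geometry's level. The other two share a different basis set.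

Which way does each shift go? How large is it? How high is the barrier at each level? And what does the reaction energy come to?

One convention comes before any energy: barriers are counted from the separated molecules; unless something else is named they are given in electronic energy, in the gas phase, at B3LYP-D3(BJ)/def2-SVP.

I write down the shifts before the barriers. I start with the level that keeps the basis set. In electronic energy in the gas phase, the change from B3LYP-D3(BJ)/def2-SVP to B3LYP/def2-SVP//B3LYP-D3(BJ)/def2-SVP raises the barrier, counted from the separated molecules, by 6.2 kcal/mol. Now I change the basis set as well and take the next name. In electronic energy in the gas phase, the change from B3LYP-D3(BJ)/def2-SVP to M06-2X/def2-TZVP//B3LYP-D3(BJ)/def2-SVP raises the barrier, counted from the separated molecules, by 11.1 kcal/mol. One more name stands on my list. In electronic energy in the gas phase, the change from B3LYP-D3(BJ)/def2-SVP to ωB97M-V/def2-TZVP//B3LYP-D3(BJ)/def2-SVP raises the barrier, counted from the separated molecules, by 11.7 kcal/mol.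

Now the barriers themselves. I start where the geometries were found, with a barrier of 32.8 kcal/mol in electronic energy above the separated molecules at B3LYP-D3(BJ)/def2-SVP in the gas phase. Going down my list, the calculation then gives a barrier of 39.0 kcal/mol in electronic energy above the separated molecules at B3LYP/def2-SVP//B3LYP-D3(BJ)/def2-SVP in the gas phase. Next I write a barrier of 43.8 kcal/mol in electronic energy above the separated molecules at M06-2X/def2-TZVP//B3LYP-D3(BJ)/def2-SVP in the gas phase. The last name on the list carries a barrier of 44.5 kcal/mol in electronic energy above the separated molecules at ωB97M-V/def2-TZVP//B3LYP-D3(BJ)/def2-SVP in the gas phase.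

One question remains: the two sides of the reaction, each taken as separate molecules. I keep the same order. I begin with a -13.7 kcal/mol reaction energy in electronic energy between the separate, relaxed molecules of the two sides at B3LYP-D3(BJ)/def2-SVP in the gas phase. Then I note a -13.3 kcal/mol reaction energy in electronic energy between the separate, relaxed molecules of the two sides at B3LYP/def2-SVP//B3LYP-D3(BJ)/def2-SVP in the gas phase. After that comes a -10.5 kcal/mol reaction energy in electronic energy between the separate, relaxed molecules of the two sides at M06-2X/def2-TZVP//B3LYP-D3(BJ)/def2-SVP in the gas phase. I close the list with a -10.9 kcal/mol reaction energy in electronic energy between the separate, relaxed molecules of the two sides at ωB97M-V/def2-TZVP//B3LYP-D3(BJ)/def2-SVP in the gas phase.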